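`COC(=O)C[C:1]#[N+:5][S-:2].c1cncc([C:7]#[CH:6])c1`

Two bonds to make, C1-C6 and S2-C7, and none to break outright. C1-C6 forms between the carbon of the nitrile sulfide and the terminal carbon of the alkyne; S2-C7 forms between the sulfur end of the nitrile sulfide and the alkyne carbon that carries the pyridine ring.

The nitrile sulfide, with its labels, is `COC(=O)C[C:1]#[N+:5][S-:2]`. C1 is triple-bonded to N5, N5 bears a formal positive charge, and S2, singly bonded to N5, bears a formal negative charge. Its one substituent stands on C1: a methylene carbon that carries a methyl ester. The ester carbonyl carbon is therefore one atom removed from C1. N5 and S2 carry no substituent.

The alkyne is `c1cncc([C:7]#[CH:6])c1`, an ethynylpyridine with a terminal triple bond. C6 carries the one alkyne hydrogen, and C7 is bonded directly to a carbon of the pyridine ring. One ring carbon lies between that attachment point and the pyridine nitrogen.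

The product is `COC(=O)C[c:1]1[n:5][s:2][c:7](-c2cccnc2)[cH:6]1`. It is an isothiazole, a five-membered ring with nitrogen and sulfur next to each other, and it has no formal charges as drawn. Going round the new ring, the atoms run C1, N5, S2, C7, C6 and back to C1. C1-N5 and C6-C7, both triple bonds in the starting molecules as drawn, are now ring bonds. The nitrogen-sulfur link of the starting dipole stays in place as a ring bond too.

The methylene carbon with its methyl ester stays on C1, next to N5. The pyridine ring stays on C7, next to S2. C6 keeps its hydrogen and stands between C1 and C7. The ester and the pyridine ring are drawn unchanged in the product.

This reaction's class has a card, which rests on 41 reactions of our own computing; each is, as drawn, a 1,3-dipolar cycloaddition of a nitrile sulfide to an alkyne, and has a path that joins its two ends; all of them are computed here along the path that bonds the substituted carbon of the alkyne to the sulfur end of the dipole, and pair a nitrile sulfide with a terminal alkyne; the card was counted without this reaction, of which the same holds. At ωB97M-V/def2-TZVP//B3LYP-D3(BJ)/def2-SVP in the gas phase, all energies are electronic; a barrier counts from the separated molecules. Eight of ten barriers of the card lie between 5.6 kcal/mol and 11.5 kcal/mol; the median, 8.4 kcal/mol, is the estimate for this reaction. How far such an estimate carries, the members show: left out in turn and given the median of the others, they are missed by 1.9 kcal/mol on the mean; for 44% of them the estimate lies within two kcal/mol. This reaction's calculated barrier is 10.2 kcal/mol. That lies inside the span of the card's middle eight tenths. At 1.8 kcal/mol too low, the estimate's miss is about as large as the card's mean error of 1.9 kcal/mol. At the saddle point, for C1-C6 the card's middle eight tenths run from 2.16 Å to 2.36 Å; the median of all, 2.24 Å, is the estimate; the calculated length, 2.23 Å, lies 0.01 Å from it; for S2-C7 the card's middle eight tenths run from 2.71 Å to 3.32 Å; the median of all, 2.85 Å, is the estimate; the calculated length, 2.99 Å, lies 0.14 Å from it. Of the two forming bonds, estimate and calculation have the same one as the longer: S2-C7. Judged by how far the bond changes have come, the transition state is early.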